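`N#CC[N+:4]([B-:9](Cl)(Cl)[CH2:6][CH:7]=[CH2:3])=[CH2:1]`

The question: which bonds change in the step below, between which atoms, and how does its computed barrier stand within its class? In the reactant as drawn, N4 bears a cyanomethyl group, the doubly bonded methylene C1 and the boron atom B9, while B9 bears two chlorine atoms and the allyl chain of C6, C7 and C3: `N#CC[N+:4]([B-:9](Cl)(Cl)[CH2:6][CH:7]=[CH2:3])=[CH2:1]>>N#CC[N:4]([B:9](Cl)Cl)[CH2:1][CH2:3][CH:7]=[CH2:6]`. The step drawn here, read from left to right, is a transfer of the allyl group from boron to the imine carbon within the adduct of an allylborane with an imine, over a ring of six, giving an aminoborane. The reactant is one molecule with two formal charges, plus on N4 and minus on B9. Within its allyl chain, C6 is the methylene joined to boron, C7 carries one hydrogen, and C3 is the methylene end of the double bond. The new bond C3-C1 forms between two methylene ends, one from the allyl chain and one from the imine. C6-B9 breaks. C3-C7 drops to a single bond, C7-C6 rises to a double bond, and N4-C1 drops to a single bond. The product carries no formal charges. Boron has four neighbours in the reactant and three in the product, where they are two chlorine atoms and N4. In the product, a chain runs from N4 through C1, C3 and C7 to the methylene end C6.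

One level serves throughout, B3LYP-D3(BJ)/def2-SVP, and the energies are electronic; the structures are the gas-phase ones throughout, and a solvent model is laid on them in single-point calculations; a barrier is counted from the reactant at its lowest located minimum. The path computed for this step runs through the boat saddle point, though the chair is lower in energy. For this step a barrier of 12.5 kcal/mol in the gas phase stands beside one of 13.6 kcal/mol in a conductor-like polarizable continuum model of acetonitrile; that makes a shift of +1.1 kcal/mol. Among the steps counted for the class, 81 in all, the barrier shifts by a median of +2.1 kcal/mol, in eight of ten steps by +0.9 kcal/mol to +3.2 kcal/mol; this step is one of the counted; it lies within that span. When a further step of the class is taken up, the estimate of the barrier in the conductor-like model of acetonitrile is the value in the gas phase plus 2.1 kcal/mol, plus or minus 1.2 kcal/mol, the farthest that the span runs from its median; the margin is as wide as the shift scatters in the class and says nothing of a model's accuracy; at 1.2 kcal/mol the margin is over half of the median's 2.1 kcal/mol: the rule says which way the barrier shifts rather than how far. This step's barrier by the rule is 12.5 kcal/mol plus 2.1 kcal/mol, which is 14.6 kcal/mol; the calculation in the conductor-like model of acetonitrile gives 13.6 kcal/mol, a distance of 1.0 kcal/mol, inside the margin; the barrier in the gas phase, left as it is, lies 1.1 kcal/mol from the value computed in the conductor-like model of acetonitrile.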